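What can be read off the drawing before any number is asked for? Partner A is `C=CC[N+:3](=[CH2:7])[O-:5]`, which bears N3, O5 and C7, and partner B is `[CH2:1]=[CH:6]C(F)(F)C(F)(F)F`, which bears C1 and C6. In `C=CC[N+:3](=[CH2:7])[O-:5]` the nitrogen N3 bears an allyl group, a formal positive charge and a double bond to the methylene carbon C7, while O5 bears the formal negative charge. In `FC(F)(F)C(F)(F)[CH:6]=[CH2:1]` the carbon C6 bears the pentafluoroethyl group and C1 is an unsubstituted methylene end. The product `C=CC[N:3]1[CH2:7][C@H:6](C(F)(F)C(F)(F)F)[CH2:1][O:5]1` is a ring of five atoms. To get there, C7-C6 forms and O5-C1 forms. The double bond C7-N3 drops to a single bond, and C6-C1 drops to a single bond.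

Which of the two new bonds would one bet on? The forecaster reasoned that the fluorinated group should draw electrons out of the alkene, so that the filled frontier orbital of the three-atom partner should work on the empty one of the alkene. It thought that C1 should carry the greater weight in that empty orbital and that O5 should be the more nucleophilic end, so O5-C1 was expected to be the more advanced bond. The forecaster argued that C7-C6 should trail and should be the more stretched of the two at the saddle point. For the barrier the forecaster assumed that such an alkene should react readily, but that the large group beside C6 and the leaving of the bound complex should each cost something.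

How far apart are the atoms at the saddle point, where the reacting atoms make a ring of five and the arrangement is exo? The optimised structure has 2.22 Å for C7-C6 and 2.05 Å for O5-C1 at the transition state. On the carbon-carbon contact, the forecast of 2.30 Å for C7-C6 came out 0.08 Å too long, which counts as a hit. The forecast of 2.05 Å for O5-C1 came out exactly right, which counts as a hit.

A distance alone does not say how far a bond has come, and a measure must be fixed: the bond orders are of Wiberg's kind, in the IAO basis and the charges are IAO charges, at B3LYP-D3(BJ)/def2-SVP. By that measure the bond order of C7-C6 at the transition state, 0.36, and that of O5-C1, 0.39, are about the same. As to the sequence, along the path O5-C1 and C7-C6 change together. The question of rank between the two bonds: the blind forecast that O5-C1 would be further along than C7-C6 at the transition state does not hold: O5-C1 and C7-C6 are about equally far along at the transition state. Where between the two ends does this point lie? This is an early transition state.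

Which way do the orbitals pair up? In the calculation, the gap from the HOMO of partner A to the LUMO of partner B at B3LYP-D3(BJ)/def2-SVP, 5.1 eV, is smaller than the gap from the HOMO of partner B to the LUMO of partner A at B3LYP-D3(BJ)/def2-SVP, 7.8 eV.

Only now the height, and a convention is needed: barriers are counted from the complex of the two partners; unless something else is named they are given in electronic energy, in the gas phase, at ωB97M-V/def2-TZVP//B3LYP-D3(BJ)/def2-SVP. The climb comes out as a barrier in electronic energy above the complex of the two partners at ωB97M-V/def2-TZVP//B3LYP-D3(BJ)/def2-SVP in the gas phase that comes to 12.9 kcal/mol. For that number, the blind forecast of 13.0 kcal/mol for the barrier in electronic energy above the complex of the two partners at ωB97M-V/def2-TZVP//B3LYP-D3(BJ)/def2-SVP in the gas phase came out 0.1 kcal/mol too high, which counts as a hit. How much does it depend on the method chosen? With the saddle point and the minima on both sides kept as optimised at B3LYP-D3(BJ)/def2-SVP, the barrier in electronic energy above the complex of the two partners in the gas phase comes to 10.2 kcal/mol at B3LYP-D3(BJ)/def2-SVP, 13.5 kcal/mol at ωB97X-D/6-311+G(d,p), 11.3 kcal/mol at ωB97X-D/def2-SVP, 14.4 kcal/mol at ωB97X-D/def2-TZVP and 12.9 kcal/mol at ωB97M-V/def2-TZVP. And where does the step end? The calculation finds a reaction energy of -31.2 kcal/mol in electronic energy between the minima at the two ends of the path at ωB97M-V/def2-TZVP//B3LYP-D3(BJ)/def2-SVP in the gas phase.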